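The question is which bonds change in `C[B-:7](C)([CH2:3][CH:2]=[CH2:9])[N+:5](C)=[CH2:1]>>C[B:7](C)[N:5](C)[CH2:1][CH2:9][CH:2]=[CH2:3]`, where on the path the transition state lies, how high the barrier stands and what reaction energy the step has.

C9-C1 has to form and C3-B7 has to break. As drawn, from left to right, this step is a transfer of the allyl group from boron to the imine carbon within the adduct of an allylborane with an imine, over a ring of six, giving an aminoborane.

The reactant is `C[B-:7](C)([CH2:3][CH:2]=[CH2:9])[N+:5](C)=[CH2:1]`. B7 carries two methyl groups, N5 and the three-carbon chain C3, C2, C9, and that chain has its double bond between C2 and C9. N5 carries one methyl group, B7 and, by a double bond, the methylene carbon C1. The formal charges stand on these two neighbours: minus on B7, plus on N5.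

The product is `C[B:7](C)[N:5](C)[CH2:1][CH2:9][CH:2]=[CH2:3]`. There C1 is joined to N5 and to C9, B7 carries its two methyl groups and N5, and C3 is a terminal methylene carbon with its double bond to C2. The product as drawn carries no formal charges. Reading the two drawings side by side, C2-C3 gains double-bond character, C9-C2 drops to a single bond, and N5-C1 drops to a single bond as well.

The chain C1, N5, B7, C3, C2, C9 holds six atoms, and its two ends are the atoms of the new bond. In the calculation the reacting atoms form a ring of six atoms at the transition state, in the chair shape.

What stays open is where that transition state lies and how high the barrier stands. What follows is electronic energy at B3LYP-D3(BJ)/def2-SVP in the gas phase wherever nothing else is named, with each barrier counted from the minimum at the reactant end of the path. The charges are IAO charges and the bond orders are of Wiberg's kind, in the IAO basis.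

The atoms to look at are C9 and C1 of the bond that forms, and C3 and B7 of the bond that breaks. 3% into the stretch of the path in which the bonds change, the electronic energy at B3LYP-D3(BJ)/def2-SVP in the gas phase stands at 0.9 kcal/mol above the minimum at the reactant end of the path; C9-C1 is 2.63 Å long (bond order 0.12), C3-B7 is 1.72 Å long (0.78).

Where does the transition state lie? The transition state comes at 32% of the stretch of the path in which the bonds change. Judged by how far the bond changes have come at the transition state, 31% on average (under 40% early, over 60% late), the transition state is early; the per cent of the stretch says where it lies on the way, which is another measure.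

What do C9-C1 and C3-B7 look like at that place on the path? 32% into the stretch of the path in which the bonds change, the electronic energy at B3LYP-D3(BJ)/def2-SVP in the gas phase stands at 3.8 kcal/mol above the minimum at the reactant end of the path; C9-C1 is 2.18 Å long (bond order 0.38), C3-B7 is 1.86 Å long (0.60).

How high is the barrier? It comes to a 3.8 kcal/mol barrier in electronic energy above the minimum at the reactant end of the path at B3LYP-D3(BJ)/def2-SVP in the gas phase. Beside it stands a 6.7 kcal/mol barrier in electronic energy above the minimum at the reactant end of the path at ωB97M-V/def2-TZVP//B3LYP-D3(BJ)/def2-SVP in the gas phase.

Along the path the bonds change in one stage.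

The atoms C9 and C1, and with them C3 and B7, come up once more further along. 100% into the stretch of the path in which the bonds change, the electronic energy at B3LYP-D3(BJ)/def2-SVP in the gas phase stands at 21.6 kcal/mol below the minimum at the reactant end of the path; C9-C1 is 1.57 Å long (bond order 0.95), C3-B7 is 2.66 Å long (0.06).

At 100% of that stretch the path is not yet at its end: the energy there lies 5.2 kcal/mol above the minimum at the product end of the path. The step has a -26.8 kcal/mol reaction energy in electronic energy between the minima at the two ends of the path at B3LYP-D3(BJ)/def2-SVP in the gas phase.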